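`N#CC[N:1]=[N+:4]=[N-:5].C[C:9]#[C:6]CO`

Which bonds have to be made and which broken among N1, N4, N5, C6 and C9 in `N#CC[N:1]=[N+:4]=[N-:5].C[C:9]#[C:6]CO>>C[c:9]1[n:1](CC#N)[n:4][n:5][c:6]1CO`?

The step drawn here, read from left to right, is a 1,3-dipolar cycloaddition of an azide to an alkyne.

Two new bonds are needed: N1-C9 forms and N5-C6 forms. Nothing breaks as drawn. N1-N4 and N4-N5 are drawn as double bonds in the azide, and C9-C6 as a triple bond in the alkyne. All three atom pairs stay bonded in the product, where each pair belongs to the new ring.

What are the two molecules that meet? The azide `N#CC[N:1]=[N+:4]=[N-:5]` holds a chain of three nitrogens, N1, N4 and N5. N4 carries the formal positive charge, N5 the formal negative charge, and N1 is the one nitrogen with a carbon on it. The alkyne `C[C:9]#[C:6]CO` is a chain of four carbons with a hydroxyl group on a terminal carbon, and its triple bond lies between C9 and C6.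

What sits on the reacting atoms? N1 carries a methylene group, and that methylene carries a cyano group. N4 and N5 bear no substituent. C9 carries a methyl group. C6 carries a hydroxymethyl group, a methylene with the hydroxyl on it. Neither alkyne carbon bears a hydrogen. The cyano and hydroxyl groups stand in the product as they stand in the reactants.

Which atom meets which? The methyl-bearing C9 joins the substituted N1, and the hydroxymethyl-bearing C6 joins the terminal N5. The product `C[c:9]1[c:6](CO)[n:5][n:4][n:1]1CC#N` has a ring of five atoms, running N1, N4, N5, C6, C9 and back to N1. In that ring the cyanomethyl group on N1 and the methyl group on C9 stand on neighbouring atoms, while the hydroxymethyl group on C6 stands next to the unsubstituted N5. The product is drawn with no formal charges.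

At the saddle point the reacting atoms form a ring of five atoms. How far have N1-C9 and N5-C6 come there, and where does this step stand among its like?

At B3LYP-D3(BJ)/def2-SVP in the gas phase: electronic energies, counted from the complex of the two partners; a bond's progress is the share made of its change in Wiberg bond order between the path's two ends. The barrier comes to 18.9 kcal/mol, the reaction energy to -68.2 kcal/mol. The saddle point in numbers: N1-C9 2.29 Å (bond order 0.23) and N5-C6 2.15 Å (bond order 0.30).

At the saddle point the two forming bonds have come 21% of their way on the mean; its class, 145 steps computed alike, has a median of 22%, with eight of ten from 21% to 24%: this step lies at the lower edge of that span, within a point of its end. Halved at the median of their reaction energies, -66.6 kcal/mol, these steps show a median of 21% at the saddle points of the more downhill half and of 22% in the other half: within a point of each other: in this class the two halves do not part; this step is of the more downhill half. Three classes, computed alike and ordered by their median reaction energies, each with that median and, behind it, the median of how far the bonds have come at its saddle points: this step's own class, 145 steps: -66.6 kcal/mol, 22%; 37 steps of the kind a transfer of two hydrogens from formic acid to an imine, drawn as one step: -17.3 kcal/mol, 50%; 382 steps of the kind an azide-tetrazole ring closure: +0.9 kcal/mol, 36%. On a next step of this step's class allow for 2 points to either side of the class's median: eight of ten or more of its steps lie within that. At the more reliable ωB97M-V/def2-TZVP the median reaction energy for the azide-tetrazole ring closure would be about -5 kcal/mol in place of +0.9 kcal/mol, so over half of the steps counted for it are downhill, not uphill.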